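`C[N-:9][N+:5]#[C:7]C(F)(F)F.C/[CH:3]=[CH:1]/C=O`

In both reactions the first partner is `C[N-:9][N+:5]#[C:7]C(F)(F)F`: a methyl group on N9, then N5, then C7 with its trifluoromethyl group. As drawn, N9 carries the formal negative charge, N5 the formal positive one, and N5 and C7 share a triple bond. In both reactions the second partner has a double bond C3-C1, with a methyl group on C3. In both, two bonds form, C7-C3 and N9-C1, N5-C7 drops to a double bond, and C3-C1 drops to a single bond. C7 joins C3, N9 joins C1, and the product holds a five-membered ring made of N9, N5, C7, C3 and C1.

One thing differs: the group on C1. It is formyl in `C/[CH:3]=[CH:1]/C=O` and methyl in `C/[CH:3]=[CH:1]/C`. The group stands directly on a reacting atom: C1 is the end of the double bond that takes on the new bond to N9. In the product, its direct neighbours in the ring are C3 and N9, and the group stays outside the ring.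

Questions to work through. How high is the barrier in each member? What happens to the charge at C1, the atom carrying the change? What about N9, its new partner, and C3, at the other end of the old double bond? Where does each reaction end?

Conventions first: the level is ωB97M-V/def2-TZVP//B3LYP-D3(BJ)/def2-SVP in the gas phase and the energies are given in electronic energy, unless something else is named; a barrier is counted from the separated molecules. In the calculation, from the methyl member to the formyl member the barrier in electronic energy above the separated molecules at ωB97M-V/def2-TZVP//B3LYP-D3(BJ)/def2-SVP in the gas phase goes down by 2.1 kcal/mol, from 7.3 kcal/mol to 5.2 kcal/mol.

Now the two transition states, side by side. The bond orders are of Wiberg's kind, in the IAO basis and the charges are IAO charges, at B3LYP-D3(BJ)/def2-SVP. Along the path, the transition state is early in both members. The overall measures come next: the two members are about the same in the mean share of their change in bond order that the two forming bonds have made, the charge on C7 and the synchronicity, all at the transition state.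

What differs sits in the charges. Start at C1, where the group was swapped, the carbon end of the forming N9-C1 bond: the charge on C1 at the transition state of the methyl member, -0.09 e, is more positive than that at the transition state of the formyl member, -0.20 e. Across that new bond, at its nitrogen end, the charge on N9 at the transition state of the formyl member, -0.13 e, is more positive than that at the transition state of the methyl member, -0.20 e. Then the other forming bond, C7-C3, at its end on the second partner: the charge on C3 at the transition state of the methyl member, -0.13 e, is more negative than that at the transition state of the formyl member, -0.09 e.

Where does each step end? In the calculation, the reaction energy in electronic energy between the separate, relaxed molecules of the two sides at ωB97M-V/def2-TZVP//B3LYP-D3(BJ)/def2-SVP in the gas phase for the formyl member, -69.3 kcal/mol, is higher than that for the methyl member, -75.4 kcal/mol.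

A second pair of barriers belongs in these notes as well. Computed with the geometry's own method, the barrier in electronic energy above the separated molecules at B3LYP-D3(BJ)/def2-SVP in the gas phase for the methyl member, 2.1 kcal/mol, is higher than that for the formyl member, -0.5 kcal/mol.

Does the charge on N9 at the transition state go along with the barrier in this pair?

In this pair the lower barrier in electronic energy above the separated molecules at ωB97M-V/def2-TZVP//B3LYP-D3(BJ)/def2-SVP in the gas phase goes with the less negative charge on N9 at the transition state.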